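The reaction of the hydrogen member is drawn as `[CH:4]#[N+:3][CH2-:5].FC(F)(F)[C:2]1=[CH:7]CCCC1>>FC(F)(F)[C@:2]12CCCC[C@H:7]1[CH2:5][N:3]=[CH:4]2`. The molecule `[CH:4]#[N+:3][CH2-:5]` has C4 at one end, joined to N3, and the methylene carbon C5 at the other. The ring alkene `FC(F)(F)[C:2]1=[CH:7]CCCC1` carries the trifluoromethyl group on C2 and a hydrogen on C7. The methyl member starts from `[CH2-:5][N+:3]#[C:4]C`, where a methyl group replaces the hydrogen on C4. C4-C2 forms, and C5-C7 forms in the same step. The group that is changed therefore sits on an atom that gains a bond, and the atom it bonds to bears the trifluoromethyl group.

From the structures one would expect two effects pulling in opposite directions. The methyl group should donate into the molecule and make bonding to the alkene somewhat easier, since the trifluoromethyl group would deplete the double bond. The forecaster reasoned that the methyl group would also lower the separated reactant in energy, which should raise the barrier counted from separated molecules. The forecaster thought that the methyl group would be forced into close contact with the fluorines and the ring methylenes during the approach to C2. The forecaster judged that these penalties would outweigh the electronic gain. It concluded that the hydrogen member would have the lower barrier, and it guessed a size for the gap.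

Unless something else is named, an energy here is an electronic energy at ωB97M-V/def2-TZVP on geometries from B3LYP-D3(BJ)/def2-SVP in the gas phase and a barrier is counted from the separated molecules. The blind forecast that the hydrogen member would have the lower barrier does not hold: the barrier in electronic energy above the separated molecules at ωB97M-V/def2-TZVP//B3LYP-D3(BJ)/def2-SVP in the gas phase for the methyl member, 5.9 kcal/mol, is lower than that for the hydrogen member, 8.6 kcal/mol. On the size of the gap, the blind forecast of 2.0 kcal/mol for the gap by which the hydrogen member would lie below the other, both barriers taken in electronic energy above the separated molecules at ωB97M-V/def2-TZVP//B3LYP-D3(BJ)/def2-SVP in the gas phase, came out 4.7 kcal/mol too large. In the calculation, the barrier in electronic energy above the separated molecules at ωB97M-V/def2-TZVP//B3LYP-D3(BJ)/def2-SVP in the gas phase of the methyl member lies 2.7 kcal/mol below that of the hydrogen member.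

The methyl group stands on C4. The bond to look at next is C4-C2. The saddle points show C4-C2 measuring 2.36 Å at the transition state of the hydrogen member and C4-C2 measuring 2.39 Å at the transition state of the methyl member. Bond orders are Wiberg bond orders in the IAO basis, at B3LYP-D3(BJ)/def2-SVP. Turning to C5-C7 and to the progress of both forming bonds, the two members are about the same in the C5-C7 distance, the mean share of their change in bond order that the two forming bonds have made and the synchronicity, all at the transition state. Within each member, C5-C7 and C4-C2 are about equally far along at the transition state of the hydrogen member, and C5-C7 and C4-C2 are about equally far along at the transition state of the methyl member. On the position of the saddle point along the path, the transition state is early in both members. At the end of the step, the reaction energy in electronic energy between the separate, relaxed molecules of the two sides at ωB97M-V/def2-TZVP//B3LYP-D3(BJ)/def2-SVP in the gas phase for the hydrogen member, -73.8 kcal/mol, is higher than that for the methyl member, -75.7 kcal/mol. For comparison, the barrier in electronic energy above the separated molecules at B3LYP-D3(BJ)/def2-SVP in the gas phase for the methyl member, 2.4 kcal/mol, is lower than that for the hydrogen member, 5.6 kcal/mol.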